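As drawn, `CC[c:8]1[cH:5][cH:2][cH:9]o1` is a five-membered ring of four carbons and one oxygen, and the two carbons next to that oxygen are C8 and C9. C8 bears an ethyl group, while C9 bears only a hydrogen. Its partner `CC(=O)/[CH:7]=[CH:1]/Cl` has a carbon-carbon double bond C1-C7, with chlorine on C1 and an acetyl group on C7. In the product `CC[C@:8]12[CH:5]=[CH:2][C@H:9](O1)[C@@H:7](C(C)=O)[C@@H:1]2Cl` two new bonds appear: C8-C1 forms and C9-C7 forms. C8-C5 drops to a single bond, C2-C9 drops to a single bond, C1-C7 drops to a single bond, and C5-C2 rises to a double bond. The reacting atoms make a ring of six atoms at the transition state, which is endo with the enone s-cis.

From the structures one would expect both new bonds to be made in one transition state. The forecaster reasoned that the ethyl group feeds electron density mainly toward C9 and that the acetyl group makes C1 the electrophilic end of the alkene. It reasoned that this pairing of termini should therefore be an imperfect electronic match. The forecaster argued that the special stabilisation of the oxygen ring would be spent on the way, so the barrier should lie above that of a simple diene. It expected the same cost to limit the energy released when two pi bonds are exchanged for two sigma bonds.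

A convention is needed at this point: barriers are counted from the separated molecules; unless something else is named they are given in electronic energy, in the gas phase, at ωB97M-V/def2-TZVP//B3LYP-D3(BJ)/def2-SVP. For this saddle point the calculation gives a barrier of 18.9 kcal/mol in electronic energy above the separated molecules at ωB97M-V/def2-TZVP//B3LYP-D3(BJ)/def2-SVP in the gas phase. The blind forecast of 19.0 kcal/mol for the barrier in electronic energy above the separated molecules at ωB97M-V/def2-TZVP//B3LYP-D3(BJ)/def2-SVP in the gas phase came out 0.1 kcal/mol too high, which counts as a hit. On the product side, the blind forecast of -14.0 kcal/mol for the reaction energy in electronic energy between the separate, relaxed molecules of the two sides at ωB97M-V/def2-TZVP//B3LYP-D3(BJ)/def2-SVP in the gas phase came out 0.2 kcal/mol too high, which counts as a hit.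

The same saddle point carries other values once the kind of energy is changed. Zero-point energy is the vibrational energy that a molecule keeps even in its lowest state. With it included, going from electronic energy to electronic energy with zero-point energy at B3LYP-D3(BJ)/def2-SVP in the gas phase raises the barrier, counted from the separated molecules, by 1.1 kcal/mol. For the enthalpy, going from electronic energy to enthalpy at B3LYP-D3(BJ)/def2-SVP in the gas phase moves the barrier, counted from the separated molecules, by 0.5 kcal/mol, which counts as about the same. The next kind is the free energy, where going from electronic energy to free energy (harmonic, 1 atm) at B3LYP-D3(BJ)/def2-SVP in the gas phase raises the barrier, counted from the separated molecules, by 14.8 kcal/mol. With the low modes treated after Grimme and the standard state changed, the result is a barrier of 32.4 kcal/mol in free energy (low modes after Grimme, 1 M) above the separated molecules at ωB97M-V/def2-TZVP//B3LYP-D3(BJ)/def2-SVP in the gas phase.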